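`CC[C:8](C)=[N+:2]=[N-:1].CS[C:3]#[CH:5]>>CC[C@:8]1(C)[N:2]=[N:1][C:3](SC)=[CH:5]1`

`CC[C:8](C)=[N+:2]=[N-:1].C[C:3]#[CH:5]>>CC[C@@:8]1(C)[N:2]=[N:1][C:3](C)=[CH:5]1`

The two reactions shown share their class: either one, taken from left to right as drawn, is a 1,3-dipolar cycloaddition of a diazo compound to an alkyne.

The methylthio member and the methyl member both start from one diazo compound: C8 carries an ethyl group and a methyl group, and N2 and N1 stand in a row on that carbon. On the left-hand side of each reaction, this diazo compound stands beside an alkyne whose C5 end carries hydrogen and whose other carbon is C3. On the right-hand side of each stands a single molecule with a ring of five atoms, running C8, N2, N1, C3, C5 and back to C8. Two new bonds close that ring: C8-C5 and N1-C3. No bond breaks outright. C8-N2 drops to a single bond, and C5-C3 drops to a double bond. The formal charges on N2 and N1 are gone on the right-hand side. The one group changed is the substituent on C3: the methylthio member has a methylthio group there, joined through sulfur, and the methyl member has a methyl group. On the left-hand side this group sits on the alkyne carbon C3, and on the right-hand side on the ring carbon C3, so on both sides it stands directly on an atom whose bonds change.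

Both reaction energies are defined alike: the difference between the separate, relaxed molecules of the two sides, with the left-hand side subtracted; gas phase and electronic energy are common to the four reaction energies; which member has the lower, that is the more negative, reaction energy is said only for differences above 1.0 kcal/mol; reactants and products keep the structures optimised at B3LYP-D3(BJ)/def2-SVP, at whichever level their energy is computed.

At B3LYP/def2-SVP the methylthio member shows a reaction energy of -50.2 kcal/mol, the methyl member one of -49.4 kcal/mol; neither is named as the lower, since 0.8 kcal/mol is too close to call.

For the reaction energy at B3LYP-D3(BJ)/def2-SVP the calculation returns -57.9 kcal/mol for the methylthio member and -56.3 kcal/mol for the methyl member: a difference of 1.6 kcal/mol, and the methylthio member lies lower.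

The difference, the methyl member's reaction energy less the methylthio member's, is itself a reaction energy: that of a formal exchange, the methyl member's reaction run forwards and the methylthio member's run backwards.

Between B3LYP/def2-SVP and B3LYP-D3(BJ)/def2-SVP the shifts in reaction energy are -7.7 kcal/mol for the methylthio member, -6.9 kcal/mol for the methyl member; the difference between the two changes by 0.8 kcal/mol, from +0.8 kcal/mol to +1.6 kcal/mol.

Within the class (329 counted pairs from 315 reactions), signs aside, the median is 6.8 kcal/mol for a reaction energy's shift and 0.7 kcal/mol for a difference's change, and 1.7 kcal/mol bounds the change in eight pairs out of ten; 241 pairs can be ranked at B3LYP/def2-SVP, and at B3LYP-D3(BJ)/def2-SVP the ranking is unchanged in 218, reversed in 5 and lost, as too close, in 18; this pair was itself counted.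

For a pair of the class that was not counted, take the difference as it stands at B3LYP/def2-SVP and use that value at B3LYP-D3(BJ)/def2-SVP: eight pairs out of ten stay within 1.7 kcal/mol; in 218 of the 241 ranked pairs the lower member stays the same; single reaction energies are shifted at least twice as much, 6.8 kcal/mol against 0.7 kcal/mol in the median; what is measured is the change of level, not the error of either level.

The rule, applied to this pair, misses by 0.8 kcal/mol, within the 1.7 kcal/mol allowed; at B3LYP/def2-SVP no lower member can be named, while at B3LYP-D3(BJ)/def2-SVP the methylthio member lies lower.

How often such an estimate holds was counted on some computed cases of the class; for further cases it may hold less often.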